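A: Take the step as drawn: `CC[C:9]1=[CH:8][C@@:3](C)([C:1](C)=O)[CH:5]=[CH:4]1>>CC[C:9]1=[CH:4][C@H:5]([C:1](C)=O)[C:3](C)=[CH:8]1`. The forecaster thought that the quaternary ring carbon C3 would be the place to start.

B: What sits on that carbon?

A: C3 carries a methyl group and an acetyl group, whose carbonyl carbon is C1. Its ring neighbours are C5 and C8. The ring has five atoms, with an ethyl group on C9, and the ring's double bonds are C9-C8 and C5-C4.

A: As drawn, from left to right, this step is a [1,5]-sigmatropic shift of an acyl group around a cyclopentadiene ring.

B: Which bonds have to change in the drawing?

A: C1-C3 breaks and C1-C5 forms. C3-C8 rises to a double bond, C4-C9 rises to a double bond, C5-C4 drops to a single bond and C9-C8 drops to a single bond.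

B: What did the forecaster make of the cost?

A: The forecaster reasoned that the acyl group would lower the cost, because its carbonyl pi system should accept electron density from the ring. It reasoned as well that C1 would have to span a fairly long distance. The forecaster judged that these two effects would fix the barrier between them.

B: And the geometry at the top of the climb?

A: The forecaster pictured C1 roughly midway above the C3-C5 bond. The more substituted alkene of the product should make the step mildly downhill. For that reason C1 should stay slightly closer to C3 than to C5. C1-C3 should then be the shorter of the two partial bonds, in a nearly symmetric bridge. The forecaster concluded that the transition state would be central.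

B: Now the calculation. On what footing do the energies stand?

A: For the energies, unless something else is named, barriers are counted from the reactant at its lowest located minimum and given in enthalpy, in the gas phase, at ωB97M-V/def2-TZVP//B3LYP-D3(BJ)/def2-SVP.

B: How high is the climb?

A: The calculation arrives at a 28.5 kcal/mol barrier at ωB97M-V/def2-TZVP//B3LYP-D3(BJ)/def2-SVP in the gas phase, in enthalpy, above the reactant at its lowest located minimum. The blind forecast of 30.0 kcal/mol for the barrier in enthalpy above the reactant at its lowest located minimum at ωB97M-V/def2-TZVP//B3LYP-D3(BJ)/def2-SVP in the gas phase turned out 1.5 kcal/mol too high, which counts as a hit.

B: And how do the two ends of the step compare?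

A: Over the whole step the computed profile shows a -2.7 kcal/mol reaction energy at ωB97M-V/def2-TZVP//B3LYP-D3(BJ)/def2-SVP in the gas phase, in enthalpy, between the reactant and the product, each at its lowest located minimum.

B: Back to C1. What happens to the bond it leaves?

A: In the calculation the path shows C1-C3 at 1.55 Å at the reactant end of the path and C1-C3 at 1.97 Å at the transition state. The forecast of 2.10 Å for C1-C3 turned out 0.13 Å too long, which counts as a hit.

B: And the bond it makes?

A: The optimised structure has C1-C5 at 1.96 Å. The forecast of 2.20 Å for C1-C5 turned out 0.24 Å too long. The path ends with C1-C5 at 1.54 Å at the product end of the path. C1-C5 at the transition state, 1.96 Å, and C1-C3, 1.97 Å, are about the same.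

B: What measure do we use for the bonds beyond their lengths?

A: By bond order is meant the Wiberg bond order in the IAO basis, by charge the IAO charge, at B3LYP-D3(BJ)/def2-SVP.

B: How far have the bonds come at the saddle point, on that measure?

A: Along the path the bonds change in one stage. The computed saddle point carries a bond order of 0.39 for C1-C5 at the transition state and a bond order of 0.39 for C1-C3. Around the ring it has a bond order of 1.33 for C3-C8 and a bond order of 1.39 for C4-C9. Alongside them stand a bond order of 1.37 for C5-C4 and a bond order of 1.42 for C9-C8.

B: And as a share of the full change?

A: C1-C5 has covered 41% of the way to its product bond order, and C1-C3 has covered 58% of the way to its product bond order. On average the two forming and breaking bonds stand at 49% of their change in bond order. The calculation also gives a synchronicity of 0.82 at the transition state.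

B: What, then, is the overall look of the saddle point?

A: The blind forecast that the transition state would be central holds: the transition state is central.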